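What happens to the bonds when bromonitrile oxide meets this substituted alkene, and how high is the barrier?

Begin with the groups on the reacting atoms in `Br[C:7]#[N+:2][O-:4].COC(=O)[C:8](SC)=[CH2:5]>>COC(=O)[C@:8]1(SC)[C:7](Br)=[N:2][O:4][CH2:5]1`. In the bromo compound, C7 carries the bromine and is joined by a triple bond to N2, and N2 is joined to O4. As drawn, N2 bears a formal positive charge and O4 a formal negative one. That makes a chain of three atoms with C7 and O4 as its two ends. In the alkene, C8 is the substituted carbon: it holds the methyl ester group and the methylthio group, and its double bond runs to C5, a methylene end with two hydrogens and no other group.

Now turn to the two ends of the chain and the two ends of the double bond. The product `COC(=O)[C@@:8]1(SC)[CH2:5][O:4][N:2]=[C:7]1Br` has C7 bonded to C8 and O4 bonded to C5. So C7-C8 forms and O4-C5 forms, in the same step. C7-N2 drops to a double bond, and C8-C5 drops to a single bond. O4-N2 is drawn as a single bond on both sides. No atom leaves: the bromine stays on C7, and the ester and methylthio groups stay on C8.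

Follow the new ring around: C8, C7, N2, O4, C5 and back to C8. That is a five-membered ring of three carbons, one nitrogen and one oxygen, with the carbon-nitrogen double bond inside it. The product is drawn with no formal charges on N2 and O4. C8 has four different neighbours, the ester carbon, the sulfur, C7 and C5, so it is a stereocentre.

At the saddle point the reacting atoms form a ring of five atoms, and in the computed structure the ester carbonyl group is s-cis to the reacting C8-C5 double bond. That leaves your second question, the height of the barrier at this one saddle point.

Energies are electronic, at B3LYP-D3(BJ)/def2-SVP; the barrier is counted from the complex of the two partners; each number in a solvent rests on single points at the gas-phase geometries and is set against the gas phase; 0.5 kcal/mol or less counts as about the same. The calculation gives this step a barrier of 14.6 kcal/mol in the gas phase. The conductor-like model raises the barrier by 0.4 kcal/mol in acetonitrile and raises it by 0.2 kcal/mol in toluene: both count as about the same as in the gas phase. SMD lowers the barrier by 0.5 kcal/mol in acetonitrile and lowers it by 0.2 kcal/mol in toluene: both count as about the same as in the gas phase. Between the conductor-like model and SMD the barrier differs most for acetonitrile: by 0.9 kcal/mol, SMD's being the lower. The charges are IAO charges. The labelled atoms are C7, N2 and O4 of the bromo compound and C8 and C5 of the alkene, and at them C7-C8 and O4-C5 form, C7-N2 drops to a double bond, and C8-C5 drops to a single bond. Signs aside, the labelled atoms bear 0.30 e less charge at the transition state than at the reactant end of the path. Take 100 steps computed alike whose labelled atoms bear over 0.10 e less charge, signs aside, at the transition state: acetonitrile in the conductor-like model lowers the barrier in 31 of them, leaves it about the same in 37 and raises it in 32; this step is among the 37 with about the same barrier; in SMD acetonitrile leaves this step's barrier about the same.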